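What could the forecaster see, and what was hidden from it? It saw the open chain `C/[C:3](O)=[N:4]/[C:8](N)=[CH:2]\C`, the ring `C[C:3]1(O)[N:4]=[C:8](N)[CH:2]1C`, and the list of bonds that change. It saw no energy, no distance and no bond order from any calculation.

What do the drawn structures say by themselves? C3 carries a methyl group and a hydroxyl group and is doubly bonded to N4. N4 is singly bonded to C8, which carries the amino group. C8 is doubly bonded to C2, which carries a methyl group and one hydrogen. In the product the two ends of this chain are joined: C3-C2 forms. That closes a ring of four atoms. C3-N4 drops to a single bond, C8-N4 rises to a double bond, and C8-C2 drops to a single bond. Nothing is split off.

How did the forecaster get from there to a barrier? The forecaster reasoned that closing a chain of four atoms into a small ring would be costly. It reasoned that the ring would give up the conjugation of the open chain. The forecaster thought that the hydroxyl and amino groups would stabilise the open form over the ring, so that they would add to the cost of closure. The forecaster judged that the substituents would offer no polarisation able to open a cheaper route.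

Where did it put the transition state? The forecaster assumed that the closure would cost energy overall. From that it expected a saddle point looking like the ring, with the ends of the chain already turned toward each other. The new bond was expected to be short for a transition state, though it should still be longer than a finished single bond.

What does the saddle point look like in the calculation? On the course of the path, the path has a single stage. The calculation gives a single imaginary frequency of 517i cm-1 there and finds C3-C2 at 2.24 Å at the transition state. For reference, the closed ring has C3-C2 at 1.59 Å at the product end of the path.

How far have the bonds moved at that point? A word on the measures comes beforehand: the bond orders are of Wiberg's kind, in the IAO basis and the charges are IAO charges, at B3LYP-D3(BJ)/def2-SVP. The calculation gives C3-C2 with a bond order of 0.44 at the transition state, and C3-C2 has made 45% of its change in bond order. Around the ring it finds C3-N4 with a bond order of 1.24, C8-N4 with a bond order of 1.42 and C8-C2 with a bond order of 1.21.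

Do the two ends of the chain carry charge? The calculation starts with a charge of 0.38 e on C3 at the reactant end of the path and a charge of -0.29 e on C2. At the saddle point it gives a charge of 0.40 e on C3 at the transition state and a charge of -0.32 e on C2.

How high is the climb? The convention is this: unless something else is named, an energy here is an electronic energy at ωB97M-V/def2-TZVP on geometries from B3LYP-D3(BJ)/def2-SVP in the gas phase, and a barrier is counted from the minimum at the reactant end of the path. The calculation gives a barrier of 48.2 kcal/mol in electronic energy above the minimum at the reactant end of the path at ωB97M-V/def2-TZVP//B3LYP-D3(BJ)/def2-SVP in the gas phase. For the step as a whole it gives a reaction energy of 6.0 kcal/mol in electronic energy between the minima at the two ends of the path at ωB97M-V/def2-TZVP//B3LYP-D3(BJ)/def2-SVP in the gas phase.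

Now the verdicts, item by item. On the new bond: the blind forecast of 2.15 Å for C3-C2 at the transition state came out 0.09 Å too short, which counts as a hit. On the place of the saddle point along the path: the blind forecast that the transition state would be late does not hold: the saddle point is central. On the height: the blind forecast of 43.0 kcal/mol for the barrier in electronic energy above the minimum at the reactant end of the path at ωB97M-V/def2-TZVP//B3LYP-D3(BJ)/def2-SVP in the gas phase came out 5.2 kcal/mol too low.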